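How much does the barrier of this ring closure change when the benzyl group on the alkene is replaced by a cyanomethyl group?

Let us begin with what the drawing tells us. The benzyl member, as drawn, is `[CH:3]#[N+:7][CH2-:6].c1ccc(C[CH:2]=[CH2:5])cc1>>c1ccc(C[C@@H:2]2[CH2:6][N:7]=[CH:3][CH2:5]2)cc1`. The cyanomethyl member keeps the partner `[CH:3]#[N+:7][CH2-:6]` and exchanges the alkene `[CH2:5]=[CH:2]Cc1ccccc1` for `[CH2:5]=[CH:2]CC#N`. The alkene carbons are C2 and C5. C5 is a bare methylene end, and C2 carries the group that varies. C3-C5 forms and C6-C2 forms. The product is a ring of five atoms. So the varied group hangs on a reacting atom, and each member attaches there through a saturated methylene. Beyond that methylene stands a phenyl ring in one member and a cyano group in the other.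

What might one guess from this alone? The forecaster reasoned that the saturated carbon would insulate either group from the alkene. It thought that anything lowering the empty orbital of the alkene should speed the step. It expected the cyano group to pull density out of the alkene and lower that orbital a little. The benzyl arm was expected to leave that orbital unchanged. The forecaster concluded that the cyanomethyl member should have the lower barrier. It expected a narrow gap, since the substituent is remote.

Unless the sentence names something else, read every energy as electronic energy at ωB97M-V/def2-TZVP on geometries from B3LYP-D3(BJ)/def2-SVP in the gas phase and every barrier as measured from the separated molecules. The blind forecast that the cyanomethyl member would have the lower barrier holds: the barrier in electronic energy above the separated molecules at ωB97M-V/def2-TZVP//B3LYP-D3(BJ)/def2-SVP in the gas phase for the cyanomethyl member, 5.9 kcal/mol, is lower than that for the benzyl member, 8.7 kcal/mol. On the size of the gap, the blind forecast of 1.2 kcal/mol for the gap by which the cyanomethyl member would lie below the other, both barriers taken in electronic energy above the separated molecules at ωB97M-V/def2-TZVP//B3LYP-D3(BJ)/def2-SVP in the gas phase, came out 1.6 kcal/mol too small, which counts as a hit. Going from one member to the other, the barrier in electronic energy above the separated molecules at ωB97M-V/def2-TZVP//B3LYP-D3(BJ)/def2-SVP in the gas phase of the benzyl member lies 2.8 kcal/mol above that of the cyanomethyl member.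

Now let us look at the transition states themselves. Charges are IAO charges and bond orders are Wiberg bond orders in the IAO basis, at B3LYP-D3(BJ)/def2-SVP. The varied group stands on C2. The bond to ask about is C6-C2, and then C3-C5. At the transition state of the benzyl member, C3-C5 and C6-C2 are about equally far along, and at the transition state of the cyanomethyl member, C3-C5 and C6-C2 are about equally far along. As for the position on the path, the transition state is early in both members. Turning to the reacting atoms and the forming bonds, the two members are about the same in the mean share of their change in bond order that the two forming bonds have made, the charge on C3, the charge on C6, the charge on C5, the charge on C2 and the synchronicity, all at the transition state.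

As for where the step ends, the reaction energy in electronic energy between the separate, relaxed molecules of the two sides at ωB97M-V/def2-TZVP//B3LYP-D3(BJ)/def2-SVP in the gas phase for the cyanomethyl member, -76.9 kcal/mol, and that for the benzyl member, -77.0 kcal/mol, are about the same. To close, the barrier in electronic energy above the separated molecules at B3LYP-D3(BJ)/def2-SVP in the gas phase for the cyanomethyl member, 3.2 kcal/mol, is lower than that for the benzyl member, 5.8 kcal/mol.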